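Two bonds have to be broken in `C[C@@:7]1(C(F)(F)F)[CH2:8][C:2](=O)[O:9]1>>C[C:7](C(F)(F)F)=[CH2:8].O=[C:2]=[O:9]`: C8-C2 and C7-O9. No bond forms between atoms that stand apart in the reactant. The reactant `C[C@@:7]1(C(F)(F)F)[CH2:8][C:2](=O)[O:9]1` is a beta-lactone, a four-membered ring of C7, C8, C2 and O9. C2 is the carbonyl carbon, bonded to C8 and O9 in the ring and to an oxygen outside it. C7 carries a methyl group and a trifluoromethyl group and is bonded to C8 and O9. C8 is the methylene carbon between C7 and C2.

The two bonds that break, C8-C2 and C7-O9, share no atom. Cutting both leaves two fragments, C7 with C8 and C2 with O9. Each ring atom gives up one neighbour. C8-C7 rises to a double bond, and O9-C2 rises to a double bond. C7 and C8 become the two ends of the alkene `[CH2:8]=[C:7](C)C(F)(F)F`, with the methyl and trifluoromethyl groups still on C7 and two hydrogens still on C8, now a methylene end. C2 keeps its carbonyl oxygen and takes O9 as a second doubly bonded oxygen, which gives carbon dioxide, `O=C=O`. The bonds to the methyl group, to the trifluoromethyl group and to the hydrogens on C8 stand outside the list of those that change. C7 is a stereocentre in the lactone as drawn, with four different groups on it; in the alkene it has three neighbours and is no stereocentre. One molecule enters and two leave.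

What the structures leave open is the height of the saddle point between the lactone and these two products. No structure was relaxed in a solvent: each number there rests on single points at the gas-phase geometries and is set against the gas phase; energies are electronic, at B3LYP-D3(BJ)/def2-SVP, the barrier counted from the minimum at the reactant end of the path; 0.5 kcal/mol or less counts as about the same. For this fragmentation of the lactone, the calculation finds a barrier of 40.0 kcal/mol in the gas phase. In acetonitrile the conductor-like model lowers the barrier by 1.4 kcal/mol and SMD lowers it by 1.2 kcal/mol. In toluene the conductor-like model lowers the barrier by 0.7 kcal/mol and SMD lowers it by 0.5 kcal/mol: the second counts as about the same as in the gas phase. Of the two solvents in the conductor-like model, acetonitrile gives the lower barrier, by 0.7 kcal/mol. Charges are IAO charges. The labelled atoms are C7, C8, C2 and O9, the ring atoms of the lactone as drawn; at them C8-C2 and C7-O9 break, and C8-C7 and O9-C2 rise to double bonds. The labelled atoms bear 0.27 e more charge, whatever its sign, at the transition state than at the reactant end of the path. Of every 100 steps computed alike whose labelled atoms bear over 0.10 e more charge, signs aside, at the transition state, acetonitrile in the conductor-like model lowers the barrier in 64, leaves it about the same in 21 and raises it in 15: this step is one of the 64 with the lower barrier; in SMD acetonitrile lowers this step's barrier.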